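`FC(F)[CH2:7][OH:8].C[C:1](C)=[N:5]c1ccncc1`

On C7 sit the hydroxyl group with O8 and H8, the hydrogen H7, a second hydrogen and a difluoromethyl group. On C1 sit two methyl groups, and C1 is doubly bonded to N5, which carries a pyridine ring. The reaction as drawn is `FC(F)[CH2:7][OH:8].C[C:1](C)=[N:5]c1ccncc1>>FC(F)[CH:7]=[O:8].C[CH:1](C)[NH:5]c1ccncc1`. The step drawn here, read from left to right, is an uncatalysed transfer of two hydrogens from an alcohol to an imine. H7 leaves C7 for C1 and H8 leaves O8 for N5: H7-C1 and H8-N5 form, H7-C7 and O8-H8 break. The atoms in play are C7, H7, C1, N5, H8 and O8.

The forecaster pictured these atoms in a cyclic arrangement with one saddle point. The forecaster reasoned that the difluoromethyl group should make H7 a poorer hydride and push the barrier upward. The forecaster expected the missing catalyst and poor orbital overlap for the hydride motion to raise the barrier further. The forecaster thought that H8 should be more acidic, so that the proton part should be easy. H8 should therefore move toward N5 first, and that should loosen H7-C7 before H7 is bonded to C1. The forecaster concluded that the saddle should lie on the hydride part of the path, with a late transition state. The path would then run in two stages, proton transfer and then hydride transfer.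

Now to the calculation. The setting, unless another is named: electronic energy, B3LYP-D3(BJ)/def2-SVP, the gas phase, with a barrier measured from the complex of the two partners. By bond order is meant the Wiberg bond order in the IAO basis, by charge the IAO charge. The bonds to read are those of H7 and H8 at C1, N5, C7 and O8. At 3% of the stretch of the path in which the bonds change, the electronic energy at B3LYP-D3(BJ)/def2-SVP in the gas phase is 9.8 kcal/mol above the complex of the two partners, with H7-C1 at 1.95 Å (bond order 0.04), H8-N5 at 1.63 Å (0.16), H7-C7 at 1.10 Å (0.90), O8-H8 at 0.99 Å (0.72).

Where does the transition state lie? 36% of the stretch of the path in which the bonds change lies before the transition state. The blind forecast that the transition state would be late does not hold: early or late is judged here by the bond orders: on average the four forming and breaking bonds have come 55% of their way at the transition state (early under 40%, late over 60%), which makes it central; the place on the way, in per cent of the stretch, is a second measure.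

How high is it? The climb comes out as a barrier of 37.4 kcal/mol at ωB97M-V/def2-TZVP//B3LYP-D3(BJ)/def2-SVP in the gas phase, in electronic energy, above the complex of the two partners, next to a barrier of 30.2 kcal/mol at B3LYP-D3(BJ)/def2-SVP in the gas phase, in electronic energy, above the complex of the two partners. The blind forecast of 35.0 kcal/mol for the barrier in electronic energy above the complex of the two partners at B3LYP-D3(BJ)/def2-SVP in the gas phase proved 4.8 kcal/mol too high.

Do the bonds change together or one after the other? The blind forecast that the path would run in two stages does not hold: along the path the bonds change in one stage. O8-H8 is half changed at 27% of the stretch of the path in which the bonds change, and H8-N5 is half changed at 27% of that stretch. Then the bonds of H7. H7-C7 is half changed at 41% of that stretch, and H7-C1 is half changed at 42% of that stretch. The blind forecast that H7-C7 would change before H7-C1 along the path stays open: the calculation does not settle it.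

The path goes on past the transition state. The same bonds H7-C1, H8-N5, H7-C7 and O8-H8 stand to be read again. At 96% of the stretch of the path in which the bonds change, the electronic energy at B3LYP-D3(BJ)/def2-SVP in the gas phase is 14.0 kcal/mol above the complex of the two partners, with H7-C1 at 1.12 Å (bond order 0.85), H8-N5 at 1.02 Å (0.87), H7-C7 at 1.91 Å (0.06), O8-H8 at 2.01 Å (0.03). The path goes on beyond the point at 96% of that stretch: the energy there is still 12.8 kcal/mol above the minimum at the product end of the path. The step has a 1.2 kcal/mol reaction energy at B3LYP-D3(BJ)/def2-SVP in the gas phase, in electronic energy, between the minima at the two ends of the path.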